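We start at the reactant end, with both partners intact. On the left of the board we draw `CC(=O)/[CH:6]=[N+:4](/C)[O-:2]`, on the right `C[C:7]#[C:9]CO`. In the left-hand molecule C6 is double-bonded to N4, N4 carries a methyl group and the formal positive charge, and O2 carries the formal negative charge. C6 also bears the acetyl group. In the right-hand molecule C7 and C9 share a triple bond; C7 has a methyl group, C9 has the hydroxymethyl group.

Now the product, `CC(=O)[C@H:6]1[N:4](C)[O:2][C:7](C)=[C:9]1CO`. We read the ring off it: O2, N4, C6, C9, C7 and back to O2, five atoms as drawn. Two bonds form, and we name them. C6-C9 forms, joining the carbon with the acetyl group to the carbon with the hydroxymethyl group. O2-C7 forms, joining the oxygen to the carbon with the methyl group. Inside the partners, C6-N4 drops to a single bond, and C9-C7 goes from triple to double as drawn.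

What do we want to know as we walk along? Where on the path does the transition state lie? How long are the two new bonds there, and what is the energy at that place? Does the path run through in one go or does it pause somewhere? And what do the two new bonds look like near the product end?

We fix our conventions once: bond orders are Wiberg bond orders in the IAO basis and charges are IAO charges. For the energy scale, energies are given in electronic energy at B3LYP-D3(BJ)/def2-SVP in the gas phase, unless something else is named, and a barrier is counted from the complex of the two partners.

We walk up to the top and look at the two gaps that must close, the one between C6 and C9 and the one between O2 and C7. The reacting atoms form a ring of five atoms there, with the acetyl carbonyl group in the s-trans arrangement relative to the C6-N4 double bond. In the calculation, at 42% of the stretch of the path in which the bonds change the electronic energy at B3LYP-D3(BJ)/def2-SVP in the gas phase is 15.3 kcal/mol above the complex of the two partners, with C6-C9 at 2.20 Å (bond order 0.32), O2-C7 at 2.09 Å (0.32). On the position of the top, judged by how far the bond changes have come, the transition state is early. As for the shape of the whole route, the path has a single stage.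

The climb on the path's own scale comes out as a barrier of 15.3 kcal/mol in electronic energy above the complex of the two partners at B3LYP-D3(BJ)/def2-SVP in the gas phase. With the energy taken again on the same geometries, we get a barrier of 17.2 kcal/mol in electronic energy above the complex of the two partners at ωB97M-V/def2-TZVP//B3LYP-D3(BJ)/def2-SVP in the gas phase.

We can also ask where each new bond passes its midpoint. For the carbon-carbon bond, C6-C9 is half changed at 55% of the stretch of the path in which the bonds change. For the oxygen-carbon bond, O2-C7 is half changed at 58% of that stretch.

What is left is the product end. We keep our eyes on the same two distances and on the energy, now with the ring all but drawn: at 96% of the stretch of the path in which the bonds change the electronic energy at B3LYP-D3(BJ)/def2-SVP in the gas phase is 25.1 kcal/mol below the complex of the two partners, with C6-C9 at 1.59 Å (bond order 0.92), O2-C7 at 1.46 Å (0.95).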